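`C[C:8]([CH3:10])=[C:2](C)[CH-:1][N+:9]#[C:4]C#N>>C[C:8](=[CH2:10])/[C:2](C)=[CH:1]\[N:9]=[CH:4]\C#N`

`C[C:8]([CH3:10])=[C:2](C)[CH-:1][N+:9]#[C:4]C1OCCO1>>C[C:8](=[CH2:10])/[C:2](C)=[CH:1]\[N:9]=[CH:4]\C1OCCO1`

The two reactions drawn here belong to one class: read from left to right, each is a [1,6] shift of hydrogen from a methyl group, cis to the dipole on the far carbon of the vinyl group, to the nitrile carbon of a C-vinyl nitrile ylide, giving a 2-azatriene.

Both reactions keep the same carbon and nitrogen frame and move the same hydrogen. In each reactant, C1 carries one hydrogen and the formal negative charge. It is bonded to N9, which carries the formal positive charge and is triple-bonded to C4. C1 is also joined to C2, which bears a methyl group and is double-bonded to C8. C8 carries two methyl groups, and C10 is the carbon of one of them. In the cyano member and the 1,3-dioxolan-2-yl member alike, H10-C10 breaks and H10-C4 forms. C10-C8 rises to a double bond, C8-C2 drops to a single bond, C2-C1 rises to a double bond and N9-C4 drops to a double bond. The one change between the members is the group on C4, the atom that gains the new bond to H10. The cyano member has a cyano group there, and the 1,3-dioxolan-2-yl member has a 1,3-dioxolan-2-yl group. That group is a five-membered ring with two oxygen atoms, joined through the carbon between them. Each product is a neutral open chain in which C4 holds the former H10 and the group of its member.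

Both members' barriers are counted from the reactant at its lowest located minimum; no lower barrier is named where the two lie within 1.0 kcal/mol; no structure is optimised anew in the solvent model: the geometries are the gas-phase ones; electronic energy and the level B3LYP-D3(BJ)/def2-SVP apply to every barrier here.

The cyano member comes to a barrier of 13.9 kcal/mol in the gas phase, the 1,3-dioxolan-2-yl member to one of 13.2 kcal/mol; at 0.7 kcal/mol apart the two are too close to call.

In a conductor-like polarizable continuum model of acetonitrile one finds a barrier of 15.4 kcal/mol for the cyano member and of 13.9 kcal/mol for the 1,3-dioxolan-2-yl member; between the two lies a gap of 1.5 kcal/mol, the 1,3-dioxolan-2-yl member being the lower.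

The cyano member's barrier moves by +1.5 kcal/mol from the gas phase to the conductor-like model of acetonitrile, the 1,3-dioxolan-2-yl member's by +0.7 kcal/mol; taken as the 1,3-dioxolan-2-yl member's barrier less the cyano member's, the gap is -0.7 kcal/mol in the gas phase and -1.5 kcal/mol in the conductor-like model of acetonitrile, a move of 0.8 kcal/mol.

For the 123 pairs counted in this class, which 113 reactions make up, barriers move by 1.1 kcal/mol in the median, gaps by 0.2 kcal/mol, each taken without its sign; in eight of ten pairs the gap moves by 0.6 kcal/mol at most; 40 of the pairs have a gap that is called in the gas phase: in the conductor-like model of acetonitrile the order is kept in 33 of these, turned round in none and too close to call in 7; the class's count takes in this pair too.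

As for a further pair of this class, carry the gap over from the gas phase to the conductor-like model of acetonitrile unchanged and allow 0.6 kcal/mol, which covers eight cases of ten; a barrier by itself moves by 1.1 kcal/mol in the median, at least twice as far as a gap (0.2 kcal/mol); these numbers leave aside how near the continuum model comes to the truth.

With 0.8 kcal/mol, the move of this pair's gap lies beyond the allowance of 0.6 kcal/mol; too close to call in the gas phase, the pair's order is called in the conductor-like model of acetonitrile: the 1,3-dioxolan-2-yl member has the lower barrier.

How often such an estimate holds was counted on some computed cases of the class; for further cases it may hold less often.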